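`F[C@H:2]([CH:9]=[CH2:3])[C@H:6](F)[CH:7]=[CH2:4]`

A: Start at C2 and C6. They are bonded to each other, each carries one fluorine, and each carries a vinyl group: C9 and C3 on C2, C7 and C4 on C6. C3 and C4 are the two methylene ends.

B: And the step as drawn?

A: It is `F[C@H:2]([CH:9]=[CH2:3])[C@H:6](F)[CH:7]=[CH2:4]>>F/[CH:2]=[CH:9]/[CH2:3][CH2:4]/[CH:7]=[CH:6]/F`. As drawn, from left to right, this step is a Cope rearrangement.

B: Which bonds must change?

A: C3-C4 forms between the two methylene ends, and C2-C6 breaks. C3-C9 drops to a single bond, and so does C7-C4. C9-C2 rises to a double bond, and so does C6-C7. Each fluorine now stands on a doubly bonded carbon.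

B: At which level was the geometry found?

A: The saddle point and the minima on both sides were optimised at B3LYP-D3(BJ)/def2-SVP. At the saddle point the reacting atoms form a ring of six atoms, in a chair shape. Every other level here is a single point on those geometries.

B: Then two things are open. Which way does each level shift the barrier, and by how much? And what are the barriers and reaction energies themselves?

A: The convention comes ahead of any energy: unless something else is named, barriers are counted from the reactant at its lowest located minimum and given in electronic energy, in the gas phase, at B3LYP-D3(BJ)/def2-SVP.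

B: What does B3LYP-D3(BJ)/def2-TZVP do to the barrier?

A: Set against B3LYP-D3(BJ)/def2-SVP, B3LYP-D3(BJ)/def2-TZVP//B3LYP-D3(BJ)/def2-SVP moves the barrier, counted from the reactant at its lowest located minimum, by 0.7 kcal/mol: the two values count as about the same; both barriers are in electronic energy in the gas phase.

B: Now take M06-2X/6-311+G(d,p).

A: Set against B3LYP-D3(BJ)/def2-SVP, M06-2X/6-311+G(d,p)//B3LYP-D3(BJ)/def2-SVP raises the barrier, counted from the reactant at its lowest located minimum, by 3.7 kcal/mol; both barriers are in electronic energy in the gas phase.

B: What about ωB97X-D/6-311+G(d,p)?

A: Set against B3LYP-D3(BJ)/def2-SVP, ωB97X-D/6-311+G(d,p)//B3LYP-D3(BJ)/def2-SVP raises the barrier, counted from the reactant at its lowest located minimum, by 4.8 kcal/mol; both barriers are in electronic energy in the gas phase.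

B: That leaves ωB97X-D/def2-SVP.

A: Set against B3LYP-D3(BJ)/def2-SVP, ωB97X-D/def2-SVP//B3LYP-D3(BJ)/def2-SVP raises the barrier, counted from the reactant at its lowest located minimum, by 5.3 kcal/mol; both barriers are in electronic energy in the gas phase.

B: And the barriers themselves, level by level?

A: With the saddle point and the minima on both sides kept as optimised at B3LYP-D3(BJ)/def2-SVP, the barrier in electronic energy above the reactant at its lowest located minimum in the gas phase comes to 34.9 kcal/mol at B3LYP-D3(BJ)/def2-SVP, 34.2 kcal/mol at B3LYP-D3(BJ)/def2-TZVP, 38.6 kcal/mol at M06-2X/6-311+G(d,p), 39.7 kcal/mol at ωB97X-D/6-311+G(d,p) and 40.2 kcal/mol at ωB97X-D/def2-SVP.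

B: Now the reaction energies, in that order of levels. Where does the geometry's own level put the product?

A: The calculation has a reaction energy that comes to 0.3 kcal/mol between the reactant and the product, each at its lowest located minimum, in electronic energy at B3LYP-D3(BJ)/def2-SVP in the gas phase. Beside it stands a reaction energy that comes to -0.6 kcal/mol between the reactant and the product, each at its lowest located minimum, in electronic energy at B3LYP-D3(BJ)/def2-TZVP//B3LYP-D3(BJ)/def2-SVP in the gas phase. Next comes a reaction energy that comes to 1.3 kcal/mol between the reactant and the product, each at its lowest located minimum, in electronic energy at M06-2X/6-311+G(d,p)//B3LYP-D3(BJ)/def2-SVP in the gas phase.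

B: And the last two levels?

A: One of them gives a reaction energy that comes to -0.8 kcal/mol between the reactant and the product, each at its lowest located minimum, in electronic energy at ωB97X-D/6-311+G(d,p)//B3LYP-D3(BJ)/def2-SVP in the gas phase. The other gives a reaction energy that comes to -0.6 kcal/mol between the reactant and the product, each at its lowest located minimum, in electronic energy at ωB97X-D/def2-SVP//B3LYP-D3(BJ)/def2-SVP in the gas phase.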